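`C[N:5](C(N)=O)[CH2:6][CH2:1]C`

The bonds to be made and broken, C1-H6, C6-H6 and C6-C1, stand in the reaction `C[N:5](C(N)=O)[CH2:6][CH2:1]C>>[H]/[C-:6]=[N+:5](\C)C(N)=O.C[CH3:1]`. A carbon-hydrogen bond forms, a carbon-carbon bond breaks, a carbon-hydrogen bond breaks and a carbon-nitrogen single bond becomes a double bond: this pattern the step shares with the other members of its class, steps that start from one molecule, all from two public data sets, all recomputed alike. Membership goes by the changing bonds and by which of them share an atom, not by what else the molecule bears; the largest member has 10 non-hydrogen atoms. The reactant is an open-chain urea. N5 is one of its two nitrogens and carries three groups: a methyl group, the carbonyl carbon, which also bears an amino group, and a propyl chain attached through C6. C6 is a methylene carbon that bears H6 and a second hydrogen and is bonded to N5 and C1. C1 is the neighbouring methylene carbon of the chain and bears two hydrogens and the terminal methyl group. H6 passes from C6 to C1: the C6-H6 bond breaks and the C1-H6 bond forms. The C6-C1 bond also breaks, which cuts the propyl chain at C6, and the C6-N5 bond rises to a double bond. At the saddle point, C1, C6 and H6 form a three-membered ring, and N5 lies outside it. The step gives two products: ethane, in which C1 now bears the former H6, its two original hydrogens and the methyl group, and a fragment in which C6 bears one hydrogen and a formal negative charge, while N5 bears a formal positive charge. Gas phase, electronic energies, barriers from the minimum at the reactant end of the path; the geometries come from B3LYP-D3(BJ)/def2-SVP. +5.3 kcal/mol: by so much this step's barrier moves from B3LYP-D3(BJ)/def2-SVP, 73.9 kcal/mol, to ωB97M-V/def2-TZVP, 79.2 kcal/mol. In its class, 94 steps computed alike, the same change comes to +5.3 kcal/mol in the median and to between +0.8 kcal/mol and +9.3 kcal/mol in eight of ten: this step lies inside that span. The rule to carry over to a next step of this class computed alike: barrier at B3LYP-D3(BJ)/def2-SVP plus the class's median gives the barrier at ωB97M-V/def2-TZVP, within 4.5 kcal/mol for eight of ten or more of the steps counted. If nothing is added, this step's barrier at B3LYP-D3(BJ)/def2-SVP is 5.3 kcal/mol off the one at ωB97M-V/def2-TZVP; adding the median gives 79.2 kcal/mol and leaves 0.0 kcal/mol: within the allowance. The 94 steps counted include this step.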